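A: Start with what the forecaster had: the structures, the bonds that change, the level, the medium and the question asked. It had no number from the calculation. The reaction as drawn is `CC(=O)[C:6](=[CH2:4])[CH2:7][O:3][C:1](C(F)(F)F)=[NH:9]>>CC(=O)[C:6]([CH2:4][NH:9][C:1](C(F)(F)F)=[O:3])=[CH2:7]`.

B: What class of step is that?

A: As drawn, from left to right, this step is a [3,3]-sigmatropic rearrangement of an allylic imidate to an amide (the Overman type).

B: Read the drawing for me.

A: N9-C4 forms and O3-C7 breaks. C1-O3 rises to a double bond and N9-C1 drops to a single bond. C7-C6 rises to a double bond and C6-C4 drops to a single bond. The acetyl group stands on C6 and the trifluoromethyl group on C1.

B: What did the forecaster make of the barrier from those structures?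

A: The forecaster reasoned that the acetyl group should help the allylic fragment somewhat at the saddle point. It reasoned that the trifluoromethyl group would make the bond to C4 slightly costlier and that it would favour the new carbonyl at O3. The forecaster judged that the barrier would lie in the range of comparable pericyclic shifts.

B: And the geometry?

A: The forecaster expected the breaking carbon-oxygen bond to be stretched at the saddle point and the forming nitrogen-carbon distance to stay longer. It reasoned that the nitrogen-carbon bond would form with some delay. The forecaster reasoned that trading a weak carbon-oxygen single bond and a carbon-nitrogen double bond for an amide carbonyl and a carbon-nitrogen single bond should release much energy. It argued that this driving force would pull the saddle toward the reactant side.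

B: Did that make the transition state early in its view?

A: The forecaster concluded that the breaking bond would already be so far along that the transition state should count as central.

B: Turn to the calculation. What kind of point is the saddle?

A: It has a single imaginary frequency of 503i cm-1, and the path has a single stage. Its six reacting atoms lie roughly as in the chair form of cyclohexane, not as in its boat form.

B: How far does the oxygen end stretch?

A: The path opens with O3-C7 at 1.44 Å at the reactant end of the path. In the optimised structure one finds O3-C7 at 1.86 Å at the transition state. The forecast of 1.95 Å for O3-C7 turned out 0.09 Å too long, which counts as a hit.

B: And the nitrogen end?

A: For reference, the path closes with N9-C4 at 1.45 Å at the product end of the path. The calculation has N9-C4 at 2.10 Å at the transition state. The forecast of 2.25 Å for N9-C4 turned out 0.15 Å too long, which counts as a hit.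

B: How high is the climb to that structure?

A: Unless something else is named, barriers are counted from the reactant at its lowest located minimum and given in electronic energy, in the gas phase, at ωB97M-V/def2-TZVP//B3LYP-D3(BJ)/def2-SVP. The calculation puts the step at a 34.0 kcal/mol barrier at ωB97M-V/def2-TZVP//B3LYP-D3(BJ)/def2-SVP in the gas phase, in electronic energy, above the reactant at its lowest located minimum. The blind forecast of 27.0 kcal/mol for the barrier in electronic energy above the reactant at its lowest located minimum at ωB97M-V/def2-TZVP//B3LYP-D3(BJ)/def2-SVP in the gas phase turned out 7.0 kcal/mol too low. The step closes with a -20.8 kcal/mol reaction energy at ωB97M-V/def2-TZVP//B3LYP-D3(BJ)/def2-SVP in the gas phase, in electronic energy, between the reactant and the product, each at its lowest located minimum.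

B: What do the electrons in the ring do at the saddle?

A: By bond order is meant the Wiberg bond order in the IAO basis, by charge the IAO charge, at B3LYP-D3(BJ)/def2-SVP. The two bonds that form and break carry an N9-C4 bond order of 0.36 at the transition state and an O3-C7 bond order of 0.46. Around the carbon C1 stand a C1-O3 bond order of 1.33 and an N9-C1 bond order of 1.58. Around the carbon C6 stand a C7-C6 bond order of 1.33 and a C6-C4 bond order of 1.43. For the oxygen, the computed values are a charge of -0.33 e on O3 at the reactant end of the path and a charge of -0.42 e on O3 at the transition state. For the nitrogen, they are a charge of -0.47 e on N9 at the reactant end of the path and a charge of -0.42 e on N9 at the transition state.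

B: How does the motion over the saddle divide between the two bonds?

A: N9-C4 makes up 39% of the stretching of the two forming and breaking bonds in the imaginary mode, and O3-C7 makes up 61% of the stretching of the two forming and breaking bonds in the imaginary mode.

B: And how far have they come in bond order?

A: N9-C4 has made 36% of its change in bond order at the transition state, and O3-C7 has made 48% of its change in bond order. On average the two forming and breaking bonds stand at 42% of their change in bond order, with a synchronicity of 0.86 at the transition state. The blind forecast that the transition state would be central holds: the saddle point is central.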